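Which bonds change in the step `C1CC1[N+:5](=[CH2:2])[O-:1].N#C/[CH:7]=[CH:8]\C#N>>N#C[C@@H:7]1[CH2:2][N:5](C2CC2)[O:1][C@@H:8]1C#N`, and where does this step stand among the others of its class? On the left, N5 of the nitrone `C1CC1[N+:5](=[CH2:2])[O-:1]` carries a cyclopropyl group and bears the positive formal charge, O1 on N5 bears the negative one, and C2, a methylene end, is doubly bonded to N5. The alkene `N#C/[CH:7]=[CH:8]\C#N` has a C7-C8 double bond with one cyano group and one hydrogen on each of C7 and C8, and its two cyano groups are drawn cis. The step drawn here, read from left to right, is a 1,3-dipolar cycloaddition of a nitrone to an alkene. On the right stands one molecule with no formal charges, `N#C[C@@H:7]1[CH2:2][N:5](C2CC2)[O:1][C@@H:8]1C#N`, a saturated five-membered ring that reads O1, N5, C2, C7, C8 and closes back to O1. Two bonds are new on this side: C2-C7 forms between the methylene carbon and C7, and O1-C8 forms between the oxygen and C8. C2-N5 drops to a single bond, and C7-C8 drops to a single bond. No atom leaves its partner. C7 and C8 are drawn as stereocentres in the product. By reaction energy is meant the difference between the separate, relaxed molecules of the two sides; electronic energies in the gas phase are used throughout; the geometries come from B3LYP-D3(BJ)/def2-SVP and stay the same at both levels. This step's reaction energy is -25.1 kcal/mol at B3LYP-D3(BJ)/def2-SVP and -19.6 kcal/mol at B3LYP-D3(BJ)/def2-TZVP; the shift is +5.5 kcal/mol. In this class, with 482 steps counted, the shift has its median at +7.3 kcal/mol; +6.2 kcal/mol to +8.4 kcal/mol holds eight of ten; this step is among those counted and lies under that span. For a further step in this class, the reaction energy at B3LYP-D3(BJ)/def2-TZVP is estimated as the one at B3LYP-D3(BJ)/def2-SVP plus 7.3 kcal/mol; the margin is 1.1 kcal/mol (how far the span above reaches from its median); what the margin covers is the shift's spread among the counted steps, not the error of either level. For this step the rule yields -25.1 kcal/mol plus 7.3 kcal/mol, that is -17.8 kcal/mol; at B3LYP-D3(BJ)/def2-TZVP the calculation gives -19.6 kcal/mol; the difference, 1.8 kcal/mol, is outside the margin. This step's reaction energy is better taken from ωB97M-V/def2-TZVP, which on the same geometries gives -31.6 kcal/mol.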